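The forecaster could see the drawn structures, the bonds that change, the level and the medium; it could see no number from the calculation. The step as drawn runs `COC(OC)[C:6]1=[C:9](Cl)[CH2:4][S:8](=O)(=O)[CH2:2]1>>COC(OC)[C:6]([C:9](Cl)=[CH2:4])=[CH2:2].O=[S:8]=O`. The step drawn here, read from left to right, is a cheletropic loss of sulfur dioxide from a 3-sulfolene to a diene.

Read the ring from the sulfur: S8 is bonded to C2, C2 to C6, C6 to C9, C9 to C4, and C4 back to S8. That makes five ring atoms. S8 carries two oxygens, and C2 and C4 are methylene carbons. C9 bears the chlorine. C6 bears the dimethoxymethyl group, a single carbon with two methoxy groups and one hydrogen on it. C6 and C9 share the ring double bond, and neither substituent stands on a carbon joined to sulfur. On the right of the arrow, C4-S8 and C2-S8 have broken and S8 has left with its two oxygens. C4-C9 rises to a double bond, and so does C6-C2. C9-C6 drops to a single bond. C2 and C4 are now the methylene ends of the diene.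

The forecaster pictured both carbon-sulfur bonds breaking in one step with neither substituent taking direct part. It reasoned that the barrier should stay close to that of an unsubstituted ring of this type. The forecaster thought that the halogen might lower it slightly. It judged the dimethoxymethyl group to have a mild influence. The forecaster reasoned that the chlorine on C9 should lend slight stabilization to radical-like character at C4, a premise that is probably mistaken, since that character would spread to C6 and not to C9, the middle carbon of the allyl unit. On that premise it expected C4-S8 to stretch a little further than C2-S8. The sulfur dioxide would have to detach completely. The forecaster concluded that the transition state should stand in the middle of the reaction coordinate.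

Now to the calculation, and to three questions: how high the barrier is, how long the two breaking bonds are at the transition state, and what that transition state looks like. For the energies, unless something else is named, an energy here is an electronic energy at ωB97M-V/def2-TZVP on geometries from B3LYP-D3(BJ)/def2-SVP in the gas phase, and a barrier is counted from the reactant at its lowest located minimum. Across the whole step the calculation has a 19.3 kcal/mol reaction energy in electronic energy between the separate, relaxed molecules of the two sides at ωB97M-V/def2-TZVP//B3LYP-D3(BJ)/def2-SVP in the gas phase. The climb to the transition state comes out as a barrier of 35.4 kcal/mol in electronic energy above the reactant at its lowest located minimum at ωB97M-V/def2-TZVP//B3LYP-D3(BJ)/def2-SVP in the gas phase. The blind forecast of 33.0 kcal/mol for the barrier in electronic energy above the reactant at its lowest located minimum at ωB97M-V/def2-TZVP//B3LYP-D3(BJ)/def2-SVP in the gas phase was 2.4 kcal/mol too low.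

The path runs in one stage, and the transition state carries a single imaginary frequency of 301i cm-1. Next come the two breaking bonds. On the chlorine side the calculation has C4-S8 at 1.84 Å at the reactant end of the path and C4-S8 at 2.21 Å at the transition state. The forecast of 2.43 Å for C4-S8 was 0.22 Å too long. The side of the dimethoxymethyl group has C2-S8 at 1.84 Å at the reactant end of the path and C2-S8 at 2.41 Å at the transition state. The forecast of 2.38 Å for C2-S8 was 0.03 Å too short, which counts as a hit. The guess that C4-S8 would stretch further than C2-S8 did not hold: C2-S8 is the longer bond at the transition state.

The bonding comes next. Bond orders are Wiberg bond orders in the IAO basis and charges are IAO charges, at B3LYP-D3(BJ)/def2-SVP. The bond order of C2-S8 at the transition state, 0.30, is smaller than that of C4-S8, 0.40. The carbon skeleton carries a C4-C9 bond order of 1.33 at the transition state, a C6-C2 bond order of 1.41 and a C9-C6 bond order of 1.40. Sulfur starts with 1.92 e on S8 at the reactant end of the path and stands with 1.52 e on S8 at the transition state. The methylene carbon C4 has -0.45 e on C4 at the reactant end of the path and -0.36 e on C4 at the transition state. Its partner C2 has -0.43 e on C2 at the reactant end of the path and -0.30 e on C2 at the transition state.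

How far have the bonds come? C4-S8 has made 48% of its change in bond order, and C2-S8 has made 61% of its change in bond order. On average the two breaking bonds stand at 54% of their change in bond order, with a synchronicity of 0.88 at the transition state. In the motion across the top of the path, of the stretching of the two breaking bonds in the imaginary mode, C4-S8 makes up 51%. The blind forecast that the transition state would be central holds: this is a central transition state.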